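Study notes on this step. Start with the groups around the reacting atoms in `COc1cccc([Se:2]C)c1.FC(F)(F)[C:8](=[O:4])[O:9][OH:7]>>COc1cccc([Se@:2](C)=[O:7])c1.FC(F)(F)[C:8]([OH:4])=[O:9]`. Se2 carries a methyl group and a phenyl ring with a methoxy group on it. O7 is bonded to O9 and H7, and O9 is attached to C8, which also holds the doubly bonded O4 and a trifluoromethyl group.

Partner A is `COc1cccc([Se:2]C)c1`, which bears Se2, and partner B is `[O:4]=[C:8]([O:9][OH:7])C(F)(F)F`, which bears O4, H7, O7, C8 and O9. The step drawn here, read from left to right, is an oxidation of a selenide to the selenoxide by a peracid.

Going through the drawing: Se2-O7 forms and H7-O4 forms; O7-H7 breaks and O7-O9 breaks. So O7 moves over to selenium, and H7 moves over to O4. On the acid side, C8-O4 drops to a single bond and O9-C8 rises to a double bond.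

Open questions. Which partner gives electrons to the other? Does the oxygen reach selenium while the proton is still on O7, or do the two transfers run in step? Which bonds carry the motion at the saddle point? How high is the barrier, and where does the step end?

For the electrons, compare the frontier orbitals across the two partners. The gap from the HOMO of partner A to the LUMO of partner B at B3LYP-D3(BJ)/def2-SVP, 3.9 eV, is smaller than the gap from the HOMO of partner B to the LUMO of partner A at B3LYP-D3(BJ)/def2-SVP, 8.4 eV. Charges are the other thing to look at. For the definitions, the bond orders are of Wiberg's kind, in the IAO basis and the charges are IAO charges, at B3LYP-D3(BJ)/def2-SVP. On selenium, the calculation has Se2 with a charge of 0.20 e at the reactant end of the path and Se2 with a charge of 0.32 e at the transition state. On the acid side there is O9 with a charge of -0.17 e at the reactant end of the path and O9 with a charge of -0.23 e at the transition state.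

Now the saddle point itself, which has a single imaginary frequency of 276i cm-1. The optimised structure has lengths of 2.55 Å for Se2-O7 and 1.93 Å for H7-O4 and 0.99 Å for O7-H7 and 1.64 Å for O7-O9 at the transition state. For comparison, the path opens with O7-O9 measuring 1.43 Å at the reactant end of the path and O7-H7 measuring 1.00 Å. Closing the path are Se2-O7 measuring 1.68 Å at the product end of the path and H7-O4 measuring 1.07 Å.

How far has each bond come? Se2-O7 has made 20% of its change in bond order at the transition state, and O7-O9 has made 28% of its change in bond order. For the proton's two bonds, H7-O4 has made 10% of its change in bond order, and O7-H7 has made -7% of its change in bond order. The four forming and breaking bonds have made 13% of their change in bond order on average, and the transition state is early.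

As for the sequence, along the path Se2-O7 changes before H7-O4, and along the path O7-O9 changes before O7-H7. Along the path H7-O4 and O7-H7 change together. Along the path the bonds change in one stage. And the motion at the saddle point? Se2-O7 makes up 49% of the stretching of the four forming and breaking bonds in the imaginary mode, and O7-O9 makes up 49% of the stretching of the four forming and breaking bonds in the imaginary mode.

How high is the climb? The setting, unless another is named: electronic energy, ωB97M-V/def2-TZVP//B3LYP-D3(BJ)/def2-SVP, the gas phase, with a barrier measured from the complex of the two partners. The calculation gives a barrier of 14.0 kcal/mol at ωB97M-V/def2-TZVP//B3LYP-D3(BJ)/def2-SVP in the gas phase, in electronic energy, above the complex of the two partners. Where does the step end? Next comes a -44.4 kcal/mol reaction energy at ωB97M-V/def2-TZVP//B3LYP-D3(BJ)/def2-SVP in the gas phase, in electronic energy, between the minima at the two ends of the path.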